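Follow the step `O=[C:3]=[C:8](F)F.C[Si](C)(C)CC[C:5]#[CH:2]>>C[Si](C)(C)CC[C:5]1=[CH:2][C:3](=O)[C:8]1(F)F` along its path and say where its transition state lies and in what order its bonds change.

On the left stand two molecules. In the ketene `O=[C:3]=[C:8](F)F`, C3 is the central carbon: it bears the oxygen and is doubly bonded to C8. C8 bears two fluorine atoms. In the alkyne `[CH:2]#[C:5]CC[Si](C)(C)C`, a triple bond joins C2 and C5. C2 is the terminal carbon and bears one hydrogen. C5 is the internal carbon and bears a chain of two methylene groups that ends at the silicon atom of a trimethylsilyl group.

On the right stands the cyclobutenone `C[Si](C)(C)CC[C:5]1=[CH:2][C:3](=O)[C:8]1(F)F`. Two bonds form, C8-C5 and C3-C2. C8, with its two fluorine atoms, is joined to C5, which bears the chain, and C3, with its oxygen, to C2, which bears the hydrogen. C8-C3 drops to a single bond. C2-C5 is a triple bond on the left and a double bond on the right. The ring runs through C5, C2, C3 and C8 and back to C5.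

The step drawn here, read from left to right, is a [2+2] cycloaddition of a ketene with an alkyne to a cyclobutenone.

The drawing leaves open where the transition state lies and how the two new bonds share the path. For the path, energies are given in electronic energy at B3LYP-D3(BJ)/def2-SVP in the gas phase and a barrier is counted from the complex of the two partners, unless something else is named. By bond order is meant the Wiberg bond order in the IAO basis, by charge the IAO charge.

The pairs to watch are C8 with C5 and C3 with C2: the point at 1% of the stretch of the path in which the bonds change has an electronic energy at B3LYP-D3(BJ)/def2-SVP in the gas phase of 3.3 kcal/mol above the complex of the two partners, with 2.96 Å for C8-C5 (bond order 0.01), 2.42 Å for C3-C2 (0.11).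

Where does the transition state lie? The transition state lies at 18% of the stretch of the path in which the bonds change. Early or late is judged here by the bond orders: on average the two forming bonds have come 21% of their way at the transition state (early under 40%, late over 60%), which makes it early; the place on the way, in per cent of the stretch, is a second measure.

How high is the transition state? The climb comes out as a barrier of 6.0 kcal/mol at B3LYP-D3(BJ)/def2-SVP in the gas phase, in electronic energy, above the complex of the two partners. Beside it stands a barrier of 8.5 kcal/mol at ωB97M-V/def2-TZVP//B3LYP-D3(BJ)/def2-SVP in the gas phase, in electronic energy, above the complex of the two partners. The path runs in two stages through a single transition state, with no minimum between them.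

Do C8-C5 and C3-C2 change together or one after the other? Along the path C8-C5 lags behind C3-C2. In numbers, C3-C2 has made half of its change by 24% of the stretch of the path in which the bonds change, while C8-C5 has made half of its change by 65% of that stretch.

Back at the two pairs, C8 with C5 and C3 with C2, the point at 49% of the stretch of the path in which the bonds change has an electronic energy at B3LYP-D3(BJ)/def2-SVP in the gas phase of 0.2 kcal/mol below the complex of the two partners, with 2.50 Å for C8-C5 (bond order 0.32), 1.56 Å for C3-C2 (0.81).

At 49% of that stretch the path is not yet at its end: the energy there lies 69.4 kcal/mol above the minimum at the product end of the path. The step as a whole has a -69.6 kcal/mol reaction energy at B3LYP-D3(BJ)/def2-SVP in the gas phase, in electronic energy, between the minima at the two ends of the path.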